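Question: for the step `CC[S:8]CC(=O)OC.FC(F)(F)[C:4](=[O:7])[O:2][OH:5]>>CC[S@:8](CC(=O)OC)=[O:5].FC(F)(F)[C:4]([OH:7])=[O:2]`, how high is the barrier and what does the transition state look like?

The forecaster could see the structures, the bonds that change, the level, the medium and what was asked, and it could see no number of the calculation. The step drawn here, read from left to right, is an oxidation of a sulfide or thiophene at sulfur by a peracid. The barrier is computed for the neutral sulfide and the neutral peracid in the gas phase, so it gives no rate, and this step alone does not show how a sulfide compares with its sulfoxide. In the drawing, partner A is `CC[S:8]CC(=O)OC`, which bears S8, and partner B is `[O:7]=[C:4]([O:2][OH:5])C(F)(F)F`, which bears O2, C4, O5, H5 and O7. Partner A has S8 between an ethyl group and a methylene that carries the methyl ester group. Partner B has C4 joined to the trifluoromethyl group, to O7 by a double bond and to O2. O2 is joined to O5, and O5 bears H5. Two bonds form, S8-O5 and H5-O7, and two break, O5-H5 and O5-O2. In the drawing C4-O7 drops to a single bond and O2-C4 rises to a double bond.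

The forecaster reasoned that S8, with its two lone pairs, should attack O5 along the axis of the O5-O2 bond. It reasoned that the trifluoromethyl group on C4 should make O5 a better electrophile and O2 a better leaving group. The forecaster judged that this group should lower the barrier noticeably. The ester group on the other side of S8 should blunt the sulfur slightly. The forecaster concluded that the barrier should be low. The forecaster argued that a strong sulfur nucleophile and a weak oxygen-oxygen bond should give an early transition state. At that point O5-O2 should be stretched moderately and S8-O5 should still be long.

What happens to the peroxide bond in the calculation? The path opens with O5-O2 measuring 1.43 Å at the reactant end of the path, and next comes O5-O2 measuring 1.73 Å at the transition state. The forecast of 1.88 Å for O5-O2 came out 0.15 Å too long, which counts as a hit. The sulfur-oxygen distance is the next question. The path closes with S8-O5 measuring 1.53 Å at the product end of the path, and the calculation has S8-O5 measuring 2.30 Å at the transition state. The forecast of 2.15 Å for S8-O5 came out 0.15 Å too short, which counts as a hit. The proton H5 comes next. O5-H5 at the transition state, 0.99 Å, is shorter than H5-O7, 1.85 Å.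

Lengths are one measure of the bonds, and bond orders are another. The charges are IAO charges and the bond orders are of Wiberg's kind, in the IAO basis, at B3LYP-D3(BJ)/def2-SVP. The two bonds of the oxygen transfer stand at S8-O5 with a bond order of 0.35 at the transition state and O5-O2 with a bond order of 0.60. The two bonds to H5 stand at O5-H5 with a bond order of 0.77 and H5-O7 with a bond order of 0.08. Around C4 the calculation has O2-C4 with a bond order of 1.28 and C4-O7 with a bond order of 1.68. Measured as progress, S8-O5 has covered 28% of the way to its product bond order, and O5-O2 has covered 38% of the way to its product bond order. For the proton, H5-O7 has covered 9% of the way to its product bond order, and O5-H5 has covered -6% of the way to its product bond order. The four forming and breaking bonds have made 17% of their change in bond order on average. The step has a synchronicity of 0.39 at the transition state. On the look of the transition state, the blind forecast that the transition state would be early holds: the transition state is early. The path has a single stage. Along the path O5-O2 changes before O5-H5. For the proton, along the path H5-O7 and O5-H5 change together.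

Where does the charge go? S8 carries a charge of 0.14 e on S8 at the reactant end of the path and then a charge of 0.32 e on S8 at the transition state. O2 carries a charge of -0.14 e on O2 at the reactant end of the path and then a charge of -0.28 e on O2 at the transition state. Across the pair, partner A has given up 0.34 e of charge at the transition state, and partner B has taken up 0.34 e of charge at the transition state. On the frontier orbitals, the gap from the HOMO of partner B to the LUMO of partner A at B3LYP-D3(BJ)/def2-SVP, 8.4 eV, is larger than the gap from the HOMO of partner A to the LUMO of partner B at B3LYP-D3(BJ)/def2-SVP, 4.5 eV.

The energies remain. Unless something else is named, barriers are counted from the separated molecules and given in electronic energy, in the gas phase, at B3LYP-D3(BJ)/def2-TZVP//B3LYP-D3(BJ)/def2-SVP. Reaching the transition state has its price, and here the electronic distortion energy of partner B at B3LYP-D3(BJ)/def2-SVP in the gas phase, 16.4 kcal/mol, is larger than that of partner A, 1.4 kcal/mol. Opposite this stands an electronic interaction energy of -23.0 kcal/mol between the two distorted partners at the transition state at B3LYP-D3(BJ)/def2-SVP in the gas phase. The whole step comes to a reaction energy of -47.3 kcal/mol at B3LYP-D3(BJ)/def2-TZVP//B3LYP-D3(BJ)/def2-SVP in the gas phase, in electronic energy, between the separate, relaxed molecules of the two sides. The climb from the bound pair comes out as a 6.9 kcal/mol barrier at B3LYP-D3(BJ)/def2-TZVP//B3LYP-D3(BJ)/def2-SVP in the gas phase, in electronic energy, above the complex of the two partners. With the saddle point and the minima on both sides kept as optimised at B3LYP-D3(BJ)/def2-SVP, the barrier in electronic energy above the separated molecules in the gas phase comes to 6.2 kcal/mol at M06-2X/6-311+G(d,p), 4.5 kcal/mol at ωB97X-D/6-311+G(d,p) and -2.0 kcal/mol at B3LYP-D3(BJ)/def2-TZVP. The blind forecast of 10.0 kcal/mol for the barrier in electronic energy above the separated molecules at B3LYP-D3(BJ)/def2-TZVP//B3LYP-D3(BJ)/def2-SVP in the gas phase came out 12.0 kcal/mol too high. Counted from the separated molecules this barrier is negative: the two first bind to a complex 8.9 kcal/mol below them, and the saddle point still lies below where they started.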